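The question is which bonds change in the step `CC[C:8](=[O:3])/[C:9](C)=[C:2](/C)[O:6][SiH:1](C)C>>CC/[C:8]([O:3][SiH:1](C)C)=[C:9](\C)[C:2](C)=[O:6]`, and what barrier the calculation gives for it. The reacting atoms of the reactant form an open chain of five, O3, C8, C9, C2 and O6, and each of its three carbons carries one alkyl group: an ethyl group on C8, a methyl group on C9 and a methyl group on C2. O6 bears the silyl group, whose silicon, Si1, carries two methyl groups and one hydrogen. The step drawn here, read from left to right, is a 1,5-shift of a silyl group between the two oxygens of a silyl enol ether of a 1,3-dicarbonyl compound. Read along the chain, the reactant has a ketone at one end, with O3 doubly bonded to C8, and a silyl enol ether at the other, with C9 doubly bonded to C2 and O6 singly bonded to both C2 and Si1. O3 carries no silicon, and C9 stands between the two carbons that bear oxygen. The two ends of the chain differ by their alkyl groups, ethyl on C8 and methyl on C2, so reactant and product are two different compounds. In this step O3-Si1 forms and O6-Si1 breaks, and Si1 keeps both its methyl groups and its hydrogen. C8-C9 rises to a double bond and C2-O6 rises to a double bond, while O3-C8 drops to a single bond and C9-C2 drops to a single bond. In the product, C8 bears the ethyl group and the silylated oxygen O3, and C2 is the carbonyl carbon of a methyl ketone. The geometries come from B3LYP-D3(BJ)/def2-SVP; the barriers, electronic energies in the gas phase, count from the reactant at its lowest located minimum. The barrier of this step: 5.7 kcal/mol at B3LYP/def2-SVP; 5.4 kcal/mol at B3LYP-D3(BJ)/def2-SVP; the move, -0.3 kcal/mol. For that change the class's median is -0.3 kcal/mol over 96 steps computed alike; eight of ten lie between -0.8 kcal/mol and +0.4 kcal/mol; this step lies inside that span. The class's median move, -0.3 kcal/mol, is small: what counts on a next step of this class computed alike is the allowance: the barrier at B3LYP/def2-SVP with the median added came within 0.7 kcal/mol of the barrier at B3LYP-D3(BJ)/def2-SVP in eight of ten or more of these steps. For this step the sum is 5.4 kcal/mol and the barrier at B3LYP-D3(BJ)/def2-SVP 5.4 kcal/mol: 0.0 kcal/mol apart, within the allowance; taken as it is, the barrier at B3LYP/def2-SVP misses that at B3LYP-D3(BJ)/def2-SVP by 0.3 kcal/mol; this step is one of the 96 steps counted.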